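`O=[C:2]1[CH2:9][C@H:5](c2ccc(C(F)(F)F)cc2)[O:1]1`

On C5 sit one hydrogen and a phenyl ring that carries a trifluoromethyl group para to the point of attachment; next to C5 stands the methylene carbon C9 with its two hydrogens, and C2 bears a carbonyl oxygen outside the ring. The reaction as drawn is `O=[C:2]1[CH2:9][C@H:5](c2ccc(C(F)(F)F)cc2)[O:1]1>>O=[C:2]=[O:1].FC(F)(F)c1ccc([CH:5]=[CH2:9])cc1`. The step drawn here, read from left to right, is a loss of carbon dioxide from a beta-lactone ([2+2] cycloreversion to an alkene).

The reactant is a single molecule, and its four-membered ring runs from C2 through C9, C5 and O1 back to C2. O1 is the ring oxygen, joined on one side to the carbonyl carbon C2 and on the other to the benzylic carbon C5, which gives the ring its ester linkage. C5 is the one stereocentre of the reactant, and the drawing specifies its configuration. The product side holds two separate molecules. One is carbon dioxide, in which C2 carries O1 and the carbonyl oxygen of the reactant, each by a double bond. The other is an aryl alkene whose two alkene carbons are C5 and C9, with C9 as the methylene end; C5 is no stereocentre on this side. Neither product holds a bond between atoms that stand apart in the reactant. Two bonds of the ring are gone: C9-C2 breaks, and C5-O1 breaks. In the alkene, C9-C5 rises to a double bond. In carbon dioxide, O1-C2 rises to a double bond.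

Each reaction energy is taken between the separate, relaxed molecules of the two sides; the comparison is of electronic energies in the gas phase; the geometries come from B3LYP-D3(BJ)/def2-SVP and stay the same at both levels. From B3LYP-D3(BJ)/def2-SVP to B3LYP-D3(BJ)/def2-TZVP this step's reaction energy goes from -11.9 kcal/mol to -17.0 kcal/mol, a shift of -5.1 kcal/mol. Over 172 counted steps of this class, the median shift is -6.0 kcal/mol, with eight of ten between -6.7 kcal/mol and -5.1 kcal/mol; this step, one of those counted, lies at the upper end of that span. For a further step in this class, take 6.0 kcal/mol off the value at B3LYP-D3(BJ)/def2-SVP, and the result estimates that step's reaction energy at B3LYP-D3(BJ)/def2-TZVP, allowing 0.9 kcal/mol (how far that span reaches from its median); that margin is on the change of level alone. This step by the rule: -11.9 kcal/mol less 6.0 kcal/mol comes to -17.9 kcal/mol; at B3LYP-D3(BJ)/def2-TZVP the calculation gives -17.0 kcal/mol; the difference, 0.9 kcal/mol, is inside the margin.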